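`C[C:8](C)=[CH:7][NH:9][C:6](C)(C)[NH2:5]`

A: Two bonds carry this step. C8-N5 forms and C6-N5 breaks. The amino group N5 leaves C6 and ends on C8.

B: Show me the starting structure.

A: It is `C[C:8](C)=[CH:7][NH:9][C:6](C)(C)[NH2:5]`. C6 bears two methyl groups, the amino nitrogen N5 and the ring-free nitrogen N9. N9 is bonded to C7, and C7 is doubly bonded to C8, which bears two methyl groups of its own.

B: And the other end of the path?

A: That is `C[C:8](C)(/[CH:7]=[NH+:9]\[C-:6](C)C)[NH2:5]`. N5 now stands on C8. As drawn, C7 and N9 share a double bond, N9 has a formal positive charge and C6 a formal negative one.

B: Then C8-C7 drops to a single bond in the drawing. All of it happens in the same step?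

A: Yes, one saddle point links the two minima. The saddle point and both minima were optimised at B3LYP-D3(BJ)/def2-SVP. Every other level is a single point on those geometries.

B: A neutral molecule passes into a structure with separated formal charges. How high is the barrier, and how does its value differ among the levels? State your convention before any energy.

A: The convention is this: unless something else is named, an energy here is an electronic energy at B3LYP-D3(BJ)/def2-SVP in the gas phase, and a barrier is counted from the minimum at the reactant end of the path. For the amino shift the calculation finds a barrier of 72.0 kcal/mol in electronic energy above the minimum at the reactant end of the path at B3LYP-D3(BJ)/def2-SVP in the gas phase.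

B: Now the same method with its dispersion term left off.

A: Those single points yield a barrier of 74.2 kcal/mol in electronic energy above the minimum at the reactant end of the path at B3LYP/def2-SVP//B3LYP-D3(BJ)/def2-SVP in the gas phase.

B: Then the two levels with the other basis set. What do they give?

A: One of them puts the saddle point at a barrier of 70.9 kcal/mol in electronic energy above the minimum at the reactant end of the path at M06-2X/def2-TZVP//B3LYP-D3(BJ)/def2-SVP in the gas phase. With the remaining one we obtain a barrier of 69.1 kcal/mol in electronic energy above the minimum at the reactant end of the path at ωB97M-V/def2-TZVP//B3LYP-D3(BJ)/def2-SVP in the gas phase.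

B: What about the reaction energy?

A: At the geometry's own level the step has a reaction energy of 28.7 kcal/mol in electronic energy between the minima at the two ends of the path at B3LYP-D3(BJ)/def2-SVP in the gas phase. The single points come to a reaction energy of 28.7 kcal/mol in electronic energy between the minima at the two ends of the path at B3LYP/def2-SVP//B3LYP-D3(BJ)/def2-SVP in the gas phase, then a reaction energy of 35.3 kcal/mol in electronic energy between the minima at the two ends of the path at M06-2X/def2-TZVP//B3LYP-D3(BJ)/def2-SVP in the gas phase. The remaining value is a reaction energy of 36.8 kcal/mol in electronic energy between the minima at the two ends of the path at ωB97M-V/def2-TZVP//B3LYP-D3(BJ)/def2-SVP in the gas phase.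

B: Back to the barrier. What are the shifts against the geometry's own level, in the same order?

A: As for the dispersion term, at B3LYP-D3(BJ)/def2-SVP, in electronic energy, the D3(BJ) dispersion term lowers the barrier, counted from the minimum at the reactant end of the path, by 2.1 kcal/mol. In electronic energy in the gas phase, the change from B3LYP-D3(BJ)/def2-SVP to M06-2X/def2-TZVP//B3LYP-D3(BJ)/def2-SVP lowers the barrier, counted from the minimum at the reactant end of the path, by 1.1 kcal/mol. In electronic energy in the gas phase, the change from B3LYP-D3(BJ)/def2-SVP to ωB97M-V/def2-TZVP//B3LYP-D3(BJ)/def2-SVP lowers the barrier, counted from the minimum at the reactant end of the path, by 2.9 kcal/mol.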